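Which bonds change in `C=[C:6](C)[O:1]C.N/[CH:9]=[CH:7]\N>>C=[C:6](C)[CH:9](N)[CH:7](N)[O:1]C`, and what does the calculation give for its barrier beside the other steps of its class? C6-C9 and O1-C7 have to be made, and C6-O1 has to be broken. This step is classed by the bonds that change in it: a carbon-carbon bond forms, a carbon-oxygen bond forms, a carbon-oxygen bond breaks and a carbon-carbon double bond becomes a single bond; the other members are steps that start from two molecules, taken from a public data set and computed anew, that share this pattern. The sorting looks at the changing bonds and at which of them share an atom, at nothing beyond in the molecules; the members hold up to 10 non-hydrogen atoms. One molecule is an enol ether: C6 carries a methylene end through a double bond, a methyl group and the oxygen O1, and O1 bears a methyl group of its own. The other molecule is an ethene with an amino group on each alkene carbon, drawn cis: C7 and C9 are joined by a double bond, and each carries one amino group and one hydrogen. The methoxy group leaves C6 for C7, and C7-C9 drops to a single bond. At the saddle point the reacting atoms C6, O1, C7 and C9 form a ring of four atoms. In the product C6 bears C9 in place of O1, C9 bears C6 beside its amino group and hydrogen, and C7 bears the methoxy group beside its amino group and hydrogen. Electronic energies in the gas phase, barriers from the separated molecules; both levels on geometries from B3LYP-D3(BJ)/def2-SVP. From B3LYP/def2-SVP to B3LYP-D3(BJ)/def2-SVP this step's barrier goes from 52.7 kcal/mol to 45.2 kcal/mol: by -7.5 kcal/mol. Of its class 179 steps are computed alike: for them that move has a median of -6.4 kcal/mol, and eight of ten lie between -8.1 kcal/mol and -5.2 kcal/mol: this step lies inside that span. For a next step computed alike expect the barrier at B3LYP-D3(BJ)/def2-SVP within 1.7 kcal/mol of its barrier at B3LYP/def2-SVP plus the class's median: eight of ten or more of the counted steps lay inside. With nothing added this step's barriers at B3LYP/def2-SVP and at B3LYP-D3(BJ)/def2-SVP lie 7.5 kcal/mol apart; once the median is added the distance is 1.1 kcal/mol (the sum: 46.3 kcal/mol): within the allowance. This step is itself among the 179 steps counted.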